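`O=[C:8]=[C:6](F)F.C1CC1[C:2]#[CH:3]`

Two bonds have to be made, C6-C2 and C8-C3, in `O=[C:8]=[C:6](F)F.C1CC1[C:2]#[CH:3]>>O=[C:8]1[C:6](F)(F)[C:2](C2CC2)=[CH:3]1`. The step drawn here, read from left to right, is a [2+2] cycloaddition of a ketene with an alkyne to a cyclobutenone. Read the drawing with care and take none of it on trust. On the left, C8 carries the oxygen and is doubly bonded to C6, which bears both fluorines. C2 carries the cyclopropyl ring and is triply bonded to C3, which bears the hydrogen. On the right, C8 is joined to C3 and C6 is joined to C2, so a ring closes. The cyclobutenone as drawn has four ring atoms, all of them carbon. Nothing has to come apart altogether: C6-C8 drops to a single bond, and C3-C2, drawn triple on the left, is drawn double on the right. Both fluorines remain on C6, the oxygen remains on C8, and the cyclopropyl ring remains on C2. The drawing pairs the atoms and stops there: it carries no clock and no energy scale. What it leaves open is the timing of C6-C2 and C8-C3, the place of the transition state and its height.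

Unless the sentence names something else, read every energy as electronic energy at B3LYP-D3(BJ)/def2-SVP in the gas phase and every barrier as measured from the complex of the two partners. By bond order is meant the Wiberg bond order in the IAO basis.

Do C6-C2 and C8-C3 change in one go, or one after the other? Along the path C8-C3 changes before C6-C2. At which place does each bond reach the middle of its change? C8-C3 reaches half of its change at 20% of the stretch of the path in which the bonds change, and C6-C2 reaches half of its change at 65% of that stretch. As for the shape of the whole, the path runs in two stages through a single transition state, with no minimum between them.

Where does the transition state lie? The transition state is reached at 14% of the stretch of the path in which the bonds change. How high does it stand? The calculation gives a 5.0 kcal/mol barrier in electronic energy above the complex of the two partners at B3LYP-D3(BJ)/def2-SVP in the gas phase. Beside it stands a 7.8 kcal/mol barrier in electronic energy above the complex of the two partners at ωB97M-V/def2-TZVP//B3LYP-D3(BJ)/def2-SVP in the gas phase. How far have the forming bonds come at that transition state? Early or late is judged here by the bond orders: on average the two forming bonds have come 19% of their way at the transition state (early under 40%, late over 60%), which makes it early; the place on the way, in per cent of the stretch, is a second measure. Which of C6-C2 and C8-C3 has come further there? At the transition state, C6-C2 is less advanced than C8-C3.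

Bond lengths are what a sceptic asks for, at C8-C3 and at C6-C2. How long are they further along the path? At 26% of the stretch of the path in which the bonds change, the electronic energy at B3LYP-D3(BJ)/def2-SVP in the gas phase is 1.6 kcal/mol above the complex of the two partners, with C6-C2 at 2.82 Å (bond order 0.16), C8-C3 at 1.62 Å (0.71). C6 and C2 are the atoms to watch now. How close have they come further on? At 76% of that stretch the energy is -16.8 kcal/mol, with C6-C2 at 2.07 Å (bond order 0.62), C8-C3 at 1.49 Å (0.97).

The path goes on beyond the point at 76% of that stretch: the energy there is still 53.1 kcal/mol above the minimum at the product end of the path. The whole path carries a reaction energy of -69.9 kcal/mol in electronic energy between the minima at the two ends of the path at B3LYP-D3(BJ)/def2-SVP in the gas phase.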